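How high is the barrier when the fluoride ion meets this salt, and where on the path does it lie?

Let us begin with the bonds that have to change. In `[F-:8].C[N+:6](C)(C)[CH2:2]c1ccc(C#N)cc1>>N#Cc1ccc([CH2:2][F:8])cc1.C[N:6](C)C`, F8-C2 has to form and C2-N6 has to break. The step drawn here, read from left to right, is a bimolecular nucleophilic substitution at an onium salt by an anion.

Now read the structures slowly. C2 is a methylene carbon: it holds two hydrogens, a ring carbon and N6, which makes four bonds. N6 holds C2 and three methyl groups, and it bears a positive formal charge. F8 stands alone as an anion with a negative formal charge. On the right-hand side C2 still holds its two hydrogens and its ring carbon, and its fourth bond now goes to F8. N6 keeps its three methyl groups, has three bonds in all, and carries no charge. The species that holds F8 carries no charge either. The ring has six carbon atoms, and a cyano group stands para to the methylene group on both sides of the arrow. Those parts keep their bonds as drawn, so C2 is the atom to watch.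

To follow it, we need a common footing for the numbers. Unless something else is named, an energy here is an electronic energy at B3LYP-D3(BJ)/ma-def2-SVP (with p functions on hydrogen) in a conductor-like polarizable continuum model of acetonitrile and a barrier is counted from the complex of the two partners; the geometries were optimised in that medium too. The bond orders are of Wiberg's kind, in the IAO basis. The path runs in one stage.

Start with the two bonds at C2, F8-C2 and C2-N6. 5% into the stretch of the path in which the bonds change, the electronic energy at B3LYP-D3(BJ)/ma-def2-SVP (with p functions on hydrogen) in a conductor-like polarizable continuum model of acetonitrile stands at 12.0 kcal/mol above the complex of the two partners; F8-C2 is 2.37 Å long (bond order 0.05), C2-N6 is 1.68 Å long (0.80).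

Where does the transition state lie? The transition state comes at 54% of the stretch of the path in which the bonds change. Judged by how far the bond changes have come at the transition state, 51% on average (under 40% early, over 60% late), the transition state is central; the per cent of the stretch says where it lies on the way, which is another measure.

What do F8-C2 and C2-N6 look like there? 54% into the stretch of the path in which the bonds change, the electronic energy at B3LYP-D3(BJ)/ma-def2-SVP (with p functions on hydrogen) in a conductor-like polarizable continuum model of acetonitrile stands at 25.8 kcal/mol above the complex of the two partners; F8-C2 is 1.92 Å long (bond order 0.35), C2-N6 is 2.15 Å long (0.36).

And how high is the barrier? The calculation gives a barrier of 25.8 kcal/mol at B3LYP-D3(BJ)/ma-def2-SVP (with p functions on hydrogen) in a conductor-like polarizable continuum model of acetonitrile, in electronic energy, above the complex of the two partners. Beside it stands a barrier of 28.2 kcal/mol at ωB97M-V/def2-TZVP//B3LYP-D3(BJ)/ma-def2-SVP (with p functions on hydrogen) in a conductor-like polarizable continuum model of acetonitrile, in electronic energy, above the complex of the two partners.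

Look once more at the two bonds at C2, F8-C2 and C2-N6. 73% into the stretch of the path in which the bonds change, the electronic energy at B3LYP-D3(BJ)/ma-def2-SVP (with p functions on hydrogen) in a conductor-like polarizable continuum model of acetonitrile stands at 22.5 kcal/mol above the complex of the two partners; F8-C2 is 1.72 Å long (bond order 0.55), C2-N6 is 2.33 Å long (0.19). The path goes on beyond the point at 73% of that stretch: the energy there is still 13.2 kcal/mol above the minimum at the product end of the path. The reaction as drawn comes out with a reaction energy of 9.3 kcal/mol at B3LYP-D3(BJ)/ma-def2-SVP (with p functions on hydrogen) in a conductor-like polarizable continuum model of acetonitrile, in electronic energy, between the minima at the two ends of the path.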